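`Br[C:1]([CH:9]=[CH2:5])=[CH2:4].C/[N:6]=[CH:3]/c1ccncc1`

What does replacing the bromine on C1 by a trifluoromethyl group do to the barrier of the cycloaddition `Br[C:1]([CH:9]=[CH2:5])=[CH2:4].C/[N:6]=[CH:3]/c1ccncc1>>C[N:6]1[CH2:4][C:1](Br)=[CH:9][CH2:5][C@@H:3]1c1ccncc1`?

As drawn, the diene `[CH2:5]=[CH:9][C:1](=[CH2:4])Br` carries its bromine on C1, the diene `[CH2:5]=[CH:9][C:1](=[CH2:4])C(F)(F)F` carries the trifluoromethyl group on the same atom, and the partner in both reactions is the imine `C/[N:6]=[CH:3]/c1ccncc1`, with a methyl group on N6 and a pyridyl ring on C3. Two bonds form: C5-C3 and C4-N6. C3-N6 drops to a single bond, C1-C4 and C5-C9 drop to single bonds, and C9-C1 rises to a double bond. The varied group sits on C1, an atom that takes part in neither new bond, and C1 is joined directly to C4, the end of the diene that bonds to N6.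

The forecaster reasoned that the diene would supply the high-lying occupied orbital and the imine the low-lying empty one. It reasoned that whatever lowered that occupied orbital should raise the barrier. Bromine was thought to withdraw by induction and also to give lone-pair density back to the diene. The trifluoromethyl group was expected to withdraw strongly with no such return and to lower the occupied orbital. The forecaster concluded that the bromo member would have the lower barrier, and it guessed a size for the gap.

Unless something else is named, an energy here is an electronic energy at ωB97M-V/def2-TZVP on geometries from B3LYP-D3(BJ)/def2-SVP in the gas phase and a barrier is counted from the separated molecules. The blind forecast that the bromo member would have the lower barrier does not hold: the barrier in electronic energy above the separated molecules at ωB97M-V/def2-TZVP//B3LYP-D3(BJ)/def2-SVP in the gas phase for the bromo member, 25.2 kcal/mol, is higher than that for the trifluoromethyl member, 20.8 kcal/mol. As for the size of the gap, the blind forecast of 2.5 kcal/mol for the gap by which the bromo member would lie below the other, both barriers taken in electronic energy above the separated molecules at ωB97M-V/def2-TZVP//B3LYP-D3(BJ)/def2-SVP in the gas phase, came out 6.9 kcal/mol too large. Put member against member in the calculation, the barrier in electronic energy above the separated molecules at ωB97M-V/def2-TZVP//B3LYP-D3(BJ)/def2-SVP in the gas phase of the trifluoromethyl member lies 4.4 kcal/mol below that of the bromo member.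

The next thing to read is the endo transition state of each member. By bond order is meant the Wiberg bond order in the IAO basis, by charge the IAO charge, at B3LYP-D3(BJ)/def2-SVP. The bond beside the group, at C4, is C4-N6, and its partner across the ring is C5-C3. At the transition state of the bromo member, C4-N6 is further along than C5-C3, and at the transition state of the trifluoromethyl member, C4-N6 is further along than C5-C3. Set side by side, the two members are about the same in the share of its change in bond order that C4-N6 has made, the charge on C5 and the charge on C3, all at the transition state. For the bond at the other end of the diene, the share of its change in bond order that C5-C3 has made at the transition state of the trifluoromethyl member, 17%, is smaller than that at the transition state of the bromo member, 27%. Turning to the nitrogen that receives C4, the charge on N6 at the transition state of the trifluoromethyl member, -0.18 e, is more positive than that at the transition state of the bromo member, -0.22 e. C4 itself bears a charge of -0.18 e on C4 at the transition state of the bromo member, against a charge of -0.16 e on C4 at the transition state of the trifluoromethyl member. Placed along the path, the transition state is early in both members.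

The step ends in the ring products `CN1CC(Br)=CC[C@@H]1c1ccncc1` and `CN1CC(C(F)(F)F)=CC[C@@H]1c1ccncc1`, and for these the reaction energy in electronic energy between the separate, relaxed molecules of the two sides at ωB97M-V/def2-TZVP//B3LYP-D3(BJ)/def2-SVP in the gas phase for the bromo member, -33.8 kcal/mol, and that for the trifluoromethyl member, -34.7 kcal/mol, are about the same. For the same transition states, the barrier in electronic energy above the separated molecules at B3LYP-D3(BJ)/def2-SVP in the gas phase for the bromo member, 18.3 kcal/mol, is higher than that for the trifluoromethyl member, 13.0 kcal/mol.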